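`C/[N+:8]([CH2-:7])=[CH:2]/C.c1cncc([C:5]#[CH:4])c1`

The ring to watch has five atoms: C7, N8 and C2 of `C/[N+:8]([CH2-:7])=[CH:2]/C`, and C4 and C5 of `c1cncc([C:5]#[CH:4])c1`. In the three-atom unit, N8 carries a formal plus charge and a methyl group, C7 is a methylene end with a formal minus charge, and C2 is double-bonded to N8 and carries a methyl group of its own. In the alkyne, C5 carries the pyridine ring, C4 carries a hydrogen, and a triple bond joins the two. Neither partner is the same at both of its ends: C2 has a methyl group where C7 has none, and C5 has a ring where C4 has none. Two carbon ends have to meet two alkyne carbons, and that can happen in two ways.

One way runs `C/[N+:8]([CH2-:7])=[CH:2]/C.c1cncc([C:5]#[CH:4])c1>>C[N:8]1[CH2:7][CH:4]=[C:5](c2cccnc2)[C@@H:2]1C`. Here C2-C5 forms and C7-C4 forms, and the path goes by the name substituted carbon at substituted carbon. Its product is `C[C@H:2]1[C:5](c2cccnc2)=[CH:4][CH2:7][N:8]1C`, in which the ring-bearing C5 is bonded directly to C2, the carbon with the methyl group. The other way runs `C/[N+:8]([CH2-:7])=[CH:2]/C.c1cncc([C:5]#[CH:4])c1>>C[N:8]1[CH2:7][C:5](c2cccnc2)=[CH:4][C@@H:2]1C`. Here C2-C4 forms and C7-C5 forms, and the name is substituted carbon at unsubstituted carbon. Its product is `C[C@H:2]1[CH:4]=[C:5](c2cccnc2)[CH2:7][N:8]1C`, in which C5 is bonded to the methylene carbon C7, and C4 is bonded to C2. On both paths C2-N8 drops to a single bond, and the triple bond between C4 and C5 ends as the double bond of the new ring. Each product is a five-membered ring with N8 in it, and the two are isomers.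

That leaves three questions for the bench chemist. How far have the two new bonds come at each transition state? Does either pairing stand apart from the other in its barrier? And how do the two products compare in energy?

By bond order is meant the Wiberg bond order in the IAO basis, at B3LYP-D3(BJ)/def2-SVP. Start with the pairing of C2 with C5 and C7 with C4. How far apart are these atoms at the saddle point? C2-C5 at the transition state of the substituted carbon at substituted carbon path, 2.69 Å, is longer than C7-C4, 2.36 Å. In bond order, C2-C5 has covered 12% of the way to its product bond order at the transition state of the substituted carbon at substituted carbon path, and C7-C4 has covered 23% of the way to its product bond order.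

Now the other pairing, C2 with C4 and C7 with C5. The same two questions apply. C2-C4 at the transition state of the substituted carbon at unsubstituted carbon path, 2.38 Å, is shorter than C7-C5, 2.66 Å. In bond order, C2-C4 has covered 22% of the way to its product bond order at the transition state of the substituted carbon at unsubstituted carbon path, and C7-C5 has covered 14% of the way to its product bond order.

Where do these two structures sit along their paths? The transition state is early in both paths.

Next come the heights of the two transition states. Unless the sentence names something else, read every energy as electronic energy at ωB97M-V/def2-TZVP on geometries from B3LYP-D3(BJ)/def2-SVP in the gas phase and every barrier as measured from the separated molecules. Each path has its barrier, and the barrier in electronic energy above the separated molecules at ωB97M-V/def2-TZVP//B3LYP-D3(BJ)/def2-SVP in the gas phase on the substituted carbon at substituted carbon path, 0.3 kcal/mol, and that on the substituted carbon at unsubstituted carbon path, 1.2 kcal/mol, are about the same. Set side by side, the barrier in electronic energy above the separated molecules at ωB97M-V/def2-TZVP//B3LYP-D3(BJ)/def2-SVP in the gas phase of the substituted carbon at unsubstituted carbon path and that of the substituted carbon at substituted carbon path lie 0.9 kcal/mol apart, which counts as about the same. On the question of the fork, the substituted carbon at substituted carbon path and the substituted carbon at unsubstituted carbon path lie too close to name a winner.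

Then the other end of each path, the finished ring. The reaction energy in electronic energy between the separate, relaxed molecules of the two sides at ωB97M-V/def2-TZVP//B3LYP-D3(BJ)/def2-SVP in the gas phase on the substituted carbon at substituted carbon path, -85.5 kcal/mol, and that on the substituted carbon at unsubstituted carbon path, -85.9 kcal/mol, are about the same.

The method that optimised the structures has its own barriers, and there the barrier in electronic energy above the separated molecules at B3LYP-D3(BJ)/def2-SVP in the gas phase on the substituted carbon at substituted carbon path, -4.3 kcal/mol, is lower than that on the substituted carbon at unsubstituted carbon path, -2.8 kcal/mol.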